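The frontier orbital energies of the two species in `COC[S-:5].C[S:1][S:9]c1cccc(Cl)c1>>COC[S:5][S:1]C.Clc1cccc([S-:9])c1` are the place to begin: partner A is `COC[S-:5]`, which bears S5, and partner B is `C[S:1][S:9]c1cccc(Cl)c1`, which bears S1 and S9. The calculation places the HOMO of partner A at -5.1 eV at B3LYP-D3(BJ)/ma-def2-SVP (with p functions on hydrogen), and beside it stands the LUMO of partner B at -1.2 eV at B3LYP-D3(BJ)/ma-def2-SVP (with p functions on hydrogen). The opposite pairing uses the HOMO of partner B at -6.5 eV at B3LYP-D3(BJ)/ma-def2-SVP (with p functions on hydrogen) and the LUMO of partner A at 0.5 eV at B3LYP-D3(BJ)/ma-def2-SVP (with p functions on hydrogen). Which of the two pairings offers the narrower gap? The gap from the HOMO of partner A to the LUMO of partner B at B3LYP-D3(BJ)/ma-def2-SVP (with p functions on hydrogen), 3.9 eV, is smaller than the gap from the HOMO of partner B to the LUMO of partner A at B3LYP-D3(BJ)/ma-def2-SVP (with p functions on hydrogen), 7.0 eV.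

As drawn, from left to right, this step is a thiol-disulfide exchange, in which a thiolate attacks one sulfur of a disulfide and the other sulfur leaves as a thiolate. This calculation treats one thiolate anion and one disulfide in a continuum model of the solvent, with no explicit solvent molecule and with no thiol or added base.

The drawn structures fix what has to change: S5-S1 forms and S1-S9 breaks, one bond of each kind. S5 carries the formal negative charge and is joined to a methylene group, which also bears a methoxy group. S1 carries a methyl group. S9 sits on a benzene ring with a chlorine meta to the sulfur. On the product side, S1 keeps its methyl group and is bonded to S5, while S9 holds the formal negative charge on the ring. The structures leave several questions open. How long are the two sulfur-sulfur contacts at the transition state? How far has each bond travelled by then? Where does charge go, and how high is the barrier?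

The disulfide starts with an S1-S9 distance of 2.09 Å at the reactant end of the path, and the new bond ends with an S5-S1 distance of 2.09 Å at the product end of the path. Between these ends, the optimised saddle point has 2.69 Å for S5-S1 and 2.34 Å for S1-S9 at the transition state. What motion carries the system across it? The structure has a single imaginary frequency of 136i cm-1, and of the stretching of the two forming and breaking bonds in the imaginary mode, S5-S1 makes up 64%.

Charges are IAO charges and bond orders are Wiberg bond orders in the IAO basis, at B3LYP-D3(BJ)/ma-def2-SVP (with p functions on hydrogen). The two reacting bonds at the saddle point show an S5-S1 bond order of 0.35 at the transition state and an S1-S9 bond order of 0.64. How far does that place each one on its way? S5-S1 has covered 34% of the way to its product bond order, and S1-S9 has covered 35% of the way to its product bond order. Where on the path does this point lie? This is an early transition state.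

Which partner has passed charge to the other at this stage? Partner A has given up 0.37 e of charge at the transition state, and partner B has taken up 0.37 e of charge at the transition state. On the attacking sulfur, the calculation has -0.85 e on S5 at the reactant end of the path and -0.55 e on S5 at the transition state. On the departing sulfur, it has 0.04 e on S9 at the reactant end of the path and -0.19 e on S9 at the transition state.

That leaves the energy of the step. The setting, unless another is named: electronic energy with zero-point energy, ωB97M-V/def2-TZVP//B3LYP-D3(BJ)/ma-def2-SVP (with p functions on hydrogen), a conductor-like polarizable continuum model of water, with a barrier measured from the complex of the two partners; the geometries were optimised in that medium too. The climb to the saddle point comes out as a barrier of 8.2 kcal/mol at ωB97M-V/def2-TZVP//B3LYP-D3(BJ)/ma-def2-SVP (with p functions on hydrogen) in a conductor-like polarizable continuum model of water, in electronic energy with zero-point energy, above the complex of the two partners. Where does the step end? The calculation closes it with a -9.0 kcal/mol reaction energy at ωB97M-V/def2-TZVP//B3LYP-D3(BJ)/ma-def2-SVP (with p functions on hydrogen) in a conductor-like polarizable continuum model of water, in electronic energy with zero-point energy, between the minima at the two ends of the path.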